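`COC[C:6](=[O:3])/[CH:2]=[CH:8]\[O:4][C:5](C)=O>>COC/[C:6]([O:3][C:5](C)=O)=[CH:2]/[CH:8]=[O:4]`

`C[C:5](=O)[O:4]/[CH:8]=[CH:2]\[C:6](c1ccccn1)=[O:3]>>C[C:5](=O)[O:3]/[C:6](c1ccccn1)=[CH:2]\[CH:8]=[O:4]`

The two reactions drawn here belong to one class: read from left to right, each is a 1,5-shift of an acyl group between the two oxygens of an enol ester of a 1,3-dicarbonyl compound.

Both reactions share one reacting chain of five atoms: O3, C6, C2, C8 and O4. In each reactant, O3 is the ketone oxygen on C6, C6 is joined to C2, C2 is double-bonded to C8, and C8 carries O4, which bears an acetyl group through its carbonyl carbon C5. Each molecule is a ketone and an enol acetate in one. The acetyl carbon C5 changes oxygen: the O3-C5 bond forms and the O4-C5 bond breaks. Along the chain, C6-C2 rises to a double bond, C8-O4 rises to a double bond, O3-C6 drops to a single bond and C2-C8 drops to a single bond. The one group that differs stands on C6. In the methoxymethyl member, C6 carries a methylene carbon bonded to a methoxy oxygen; in the 2-pyridyl member, C6 carries a pyridine ring through the ring carbon next to the ring nitrogen. C6 belongs to neither the bond that forms nor the bond that breaks, and it is bonded to O3, the atom that receives C5. Each product has an aldehyde at C8, with O4 as its oxygen, and an enol acetate through O3 on C6, which bears the varied group.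

Both members' barriers are counted from the reactant at its lowest located minimum; both levels use one set of geometries, optimised at B3LYP-D3(BJ)/def2-SVP; at 1.0 kcal/mol or less a gap counts as too close to call; the kind of energy and the medium stay the same throughout: electronic energy, in the gas phase.

The barriers at B3LYP/def2-SVP are 14.3 kcal/mol for the methoxymethyl member and 16.4 kcal/mol for the 2-pyridyl member; the gap is 2.1 kcal/mol, and the lower barrier is the methoxymethyl member's.

At B3LYP-D3(BJ)/def2-SVP, the methoxymethyl member has a barrier of 14.2 kcal/mol and the 2-pyridyl member one of 14.4 kcal/mol, a gap of 0.2 kcal/mol: too close to call.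

The barriers move by -0.1 kcal/mol for the methoxymethyl member and by -2.0 kcal/mol for the 2-pyridyl member between B3LYP/def2-SVP and B3LYP-D3(BJ)/def2-SVP; the gap between the two, counted as the 2-pyridyl member's barrier less the methoxymethyl member's, changes from +2.1 kcal/mol to +0.2 kcal/mol, by 1.9 kcal/mol.

Over 311 counted pairs, made of 235 reactions of this class, 0.6 kcal/mol is the median size of a barrier's move and 0.2 kcal/mol that of a gap's; eight of ten gaps move by 1.0 kcal/mol or less; of the 179 pairs whose gap is called at B3LYP/def2-SVP, the order at B3LYP-D3(BJ)/def2-SVP is the same in 159, the reverse in none and too close to call in 20; the count takes in this pair too.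

If a further pair of this class is in question, the estimate of the gap at B3LYP-D3(BJ)/def2-SVP is the gap at B3LYP/def2-SVP, to within 1.0 kcal/mol in eight cases of ten; the barriers themselves move at least twice as far: 0.6 kcal/mol in the median against 0.2 kcal/mol; how true either level is lies outside these numbers.

Here the gap moves by 1.9 kcal/mol, which is beyond the allowance of 1.0 kcal/mol; the methoxymethyl member has the lower barrier at B3LYP/def2-SVP; at B3LYP-D3(BJ)/def2-SVP the two are too close to call.

How often such an estimate holds was counted on some computed cases of the class; for further cases it may hold less often.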